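`O=CN(C[CH:7]=[CH2:3])c1[c:4]c(C(=O)O)cc(OCc2cscc2)c1C(=O)c1ccccc1`

The two bonds to watch are C7-C4 and C3-C7, in `O=CN(C[CH:7]=[CH2:3])c1[c:4]c(C(=O)O)cc(OCc2cscc2)c1C(=O)c1ccccc1>>c1(OCc2cscc2)c(c2[c:4]([C@H:7]([CH2:3])CN2C=O)c(C(=O)O)c1)C(c1ccccc1)=O`. C7-C4 is the new bond, and C3-C7 turns into a single bond. No bond breaks as drawn. The change drawn is an attack of an aryl radical on an allyl group that closes a five-membered ring.

What sits around the reacting atoms? C4 is the ring carbon with the open valence, and it carries no hydrogen. One of its ring neighbours bears the carboxylic acid group, and the other bears the nitrogen. That nitrogen holds a formyl group and the allyl group, whose inner carbon is C7 and whose terminal methylene is C3. Elsewhere on the same ring stand a benzoyl group and an ether oxygen, which leads through a methylene to a thiophene ring. In the product, C3 is a methylene group on C7 and carries the unpaired electron.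

The alkene in the reactant carries C3-C7 measuring 1.32 Å at the start of the path. How close do C4 and C7 come at the transition state, and what does the alkene bond look like there? The computation finds a C7-C4 separation of 2.30 Å at the saddle, and beside it a C3-C7 distance of 1.35 Å in the transition structure. And what do these two bonds look like in the product? The computed structure shows C7-C4 measuring 1.53 Å at the product end, and beside it a C3-C7 distance of 1.49 Å at the end of the path.

Now for the energies: gas-phase free energy (1 atm, 298 K, low modes after Grimme) is meant, measured from the minimum at the start of the path. The origin of the energies and geometries is the neural network potential OrbMol v2. How high is the climb? The computed step faces a barrier of 2.3 kcal/mol. And where does the step finish? The calculation gives a -31.9 kcal/mol reaction energy, from start to end of the path. The barrier comes from a single initial conformer. The potential was trained to match ωB97M-V with def2-TZVPD.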